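I keep seeing several barriers quoted for one saddle point, so what is the barrier of this step?

Start with the drawing: `Fc1cc(F)cc([C:3]#[N+:8][S-:4])c1.FC(F)(F)[C:7]#[CH:2]>>Fc1cc(F)cc(-[c:3]2[n:8][s:4][c:7](C(F)(F)F)[cH:2]2)c1`. On the left, C3 carries a phenyl ring with two fluorine atoms, N8 stands next to C3, and S4 is bonded to N8 at the end of the chain. In the second molecule, C7 carries the trifluoromethyl group and C2 carries a hydrogen atom. The step drawn here, read from left to right, is a 1,3-dipolar cycloaddition of a nitrile sulfide to an alkyne. Two bonds form, C3-C2 and S4-C7. The product holds a new ring of five atoms. Two questions are open now. How high is the saddle point of this step? And how does that height depend on the kind of energy and on the point from which we count?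

The level is ωB97M-V/def2-TZVP//B3LYP-D3(BJ)/def2-SVP in the gas phase and the energies are given in electronic energy, unless something else is named; a barrier is counted from the separated molecules. On this convention, the step has a barrier of 7.8 kcal/mol in electronic energy above the separated molecules at ωB97M-V/def2-TZVP//B3LYP-D3(BJ)/def2-SVP in the gas phase.

Now we walk through the kinds of energy. Zero-point energy is the energy that molecules keep in their vibrations even at the lowest vibrational level. With that term included, the step has a barrier of 8.2 kcal/mol in electronic energy with zero-point energy above the separated molecules at ωB97M-V/def2-TZVP//B3LYP-D3(BJ)/def2-SVP in the gas phase. Enthalpy comes next, with a barrier of 8.1 kcal/mol in enthalpy above the separated molecules at ωB97M-V/def2-TZVP//B3LYP-D3(BJ)/def2-SVP in the gas phase. The next stop on the walk shows a barrier of 19.0 kcal/mol in free energy (harmonic, 1 atm) above the separated molecules at ωB97M-V/def2-TZVP//B3LYP-D3(BJ)/def2-SVP in the gas phase. A separate treatment of the low modes brings a barrier of 20.5 kcal/mol in free energy (low modes after Grimme, 1 atm) above the separated molecules at ωB97M-V/def2-TZVP//B3LYP-D3(BJ)/def2-SVP in the gas phase. The standard state is the last setting to change, and the calculation then has a barrier of 17.1 kcal/mol in free energy (harmonic, 1 M) above the separated molecules at ωB97M-V/def2-TZVP//B3LYP-D3(BJ)/def2-SVP in the gas phase. The same change with the separate treatment of the low modes gives a barrier of 18.6 kcal/mol in free energy (low modes after Grimme, 1 M) above the separated molecules at ωB97M-V/def2-TZVP//B3LYP-D3(BJ)/def2-SVP in the gas phase.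

All of these count from one zero, the separated molecules. A second starting point gives the step a barrier of 11.5 kcal/mol in electronic energy above the complex of the two partners at ωB97M-V/def2-TZVP//B3LYP-D3(BJ)/def2-SVP in the gas phase. The same starting point also yields a barrier of 14.0 kcal/mol in free energy (harmonic, 1 atm) above the complex of the two partners at ωB97M-V/def2-TZVP//B3LYP-D3(BJ)/def2-SVP in the gas phase. Counted from the complex of the two partners the barrier in electronic energy at B3LYP-D3(BJ)/def2-SVP in the gas phase is 5.9 kcal/mol higher than counted from the separated molecules. The depth of the complex is no sharp number here: in a double-zeta basis close partners borrow each other's basis functions, and that lowers both the complex and the transition state by a few kcal/mol against the separated molecules.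

Where does the step lead? The path has a -88.9 kcal/mol reaction energy in electronic energy between the minima at the two ends of the path at ωB97M-V/def2-TZVP//B3LYP-D3(BJ)/def2-SVP in the gas phase. The step shows a -79.9 kcal/mol reaction energy in electronic energy between the minima at the two ends of the path at B3LYP-D3(BJ)/def2-SVP in the gas phase.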